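In `C[Si](C)(C)[C:1]#[CH:7].C[S:2][OH:9]>>C[Si](C)(C)/[CH:1]=[CH:7]/[S@@:2](C)=[O:9]` the bonds to be made are C1-H9, which places H9 on the alkyne carbon C1, and C7-S2, which joins the other alkyne carbon to sulfur; the bond to be broken is O9-H9, which takes H9 from the oxygen of the acid. The first molecule is ethynyltrimethylsilane, a terminal alkyne with a triple bond between C1 and C7: C1 carries the trimethylsilyl group and C7 carries one hydrogen. The second is methanesulfenic acid, in which S2 carries a methyl group and O9, and O9 carries H9. The product is a vinyl sulfoxide. New in it is the double bond between C1 and C7, with C1 now bearing the former H9 and C7 bearing S2; S2 is now drawn with a double bond to O9 and is a stereogenic centre.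

This reaction's class has a card (a summary in numbers, counted over reactions of one class), which rests on 43 reactions of our own computing; each is, as drawn, a syn addition of a sulfenic acid to an alkyne over five centres, giving the vinyl sulfoxide; all of them pair a terminal alkyne with methanesulfenic acid or another sulfenic acid; of each the card counts the path that forms the new stereogenic double bond in the (E) form. From one of the card's reactions to the next the group on the triple bond and the group on the sulfur of a sulfenic acid change; nothing else that is drawn differs among them. Measured from the separated molecules, every barrier here is an electronic energy at ωB97M-V/def2-TZVP//B3LYP-D3(BJ)/def2-SVP in the gas phase. 14.5 kcal/mol is the card's median barrier, and 9.9 kcal/mol to 17.8 kcal/mol holds eight of ten of its barriers. As an estimate for a member left out, the median of the others has a mean absolute error of 2.6 kcal/mol; for 42% of the members it lies within two kcal/mol. Made without this reaction, the estimate is 14.6 kcal/mol. 12.1 kcal/mol is the barrier from this reaction's own calculation. Of the card's barriers eight in ten fill a range, and this one lies inside it. Estimate and calculation lie 2.5 kcal/mol apart, the estimate too high; on the mean the card errs by 2.6 kcal/mol, so this miss is about as large. At the saddle point, C1-H9 spans 1.41 Å to 1.57 Å over the card's middle eight tenths, is estimated at 1.49 Å and calculated at 1.43 Å; C7-S2 spans 2.28 Å to 2.38 Å over the card's middle eight tenths, is estimated at 2.33 Å and calculated at 2.28 Å; O9-H9 spans 1.09 Å to 1.19 Å over the card's middle eight tenths, is estimated at 1.14 Å and calculated at 1.18 Å.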